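Two bonds have to be made in `C[C:5]#[N+:4][CH2-:8].C1CC[C:9](=[O:1])C1>>C[C:5]1=[N:4][CH2:8][O:1][C:9]12CCCC2`: C5-C9 and C8-O1. None is drawn as breaking; C9-O1 drops to a single bond, and C5-N4 drops from a triple to a double bond. As drawn, from left to right, this step is a 1,3-dipolar cycloaddition of a nitrile ylide to a carbonyl group.

The nitrile ylide `[CH2-:8][N+:4]#[C:5]C` is a chain of three reacting atoms: C5 bears the methyl group and is joined to N4, which bears the formal positive charge, and N4 is joined to C8, the methylene end with the formal negative charge. The ketone `[O:1]=[C:9]1CCCC1` has its carbonyl carbon C9 in the ring, and C9 carries O1. The ring of this ketone has five atoms. C5 and C8 are the two ends of the chain, C9 and O1 the two ends of the carbonyl group, so each end of the chain takes one end of the carbonyl group. Between the two carbon atoms C5 and C9 a new carbon-carbon bond is needed, and between C8 and O1 a new carbon-oxygen bond. The product `C[C:5]1=[N:4][CH2:8][O:1][C:9]12CCCC2` has two five-membered rings sharing one spiro carbon. The new ring runs through C5, N4, C8, O1 and C9, and C9 is the spiro carbon. In it the methyl group stays on C5, and C8 is now a methylene group between N4 and O1.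

The energy profile comes next, and it needs a convention. Energies are given in electronic energy at B3LYP-D3(BJ)/def2-SVP in the gas phase, unless something else is named, and a barrier is counted from the complex of the two partners. For the bonds, by bond order is meant the Wiberg bond order in the IAO basis.

Follow the path from the reactant end. The bonds to watch are C5-C9 and C8-O1. In the calculation, at 2% of the stretch of the path in which the bonds change the electronic energy at B3LYP-D3(BJ)/def2-SVP in the gas phase is 5.3 kcal/mol above the complex of the two partners, with C5-C9 at 2.60 Å (bond order 0.08), C8-O1 at 2.81 Å (0.03). Along the path the bonds change in one stage.

Where does the transition state lie? The transition state comes at 46% of the stretch of the path in which the bonds change. How high is the barrier? The calculation gives a barrier in electronic energy above the complex of the two partners at B3LYP-D3(BJ)/def2-SVP in the gas phase that comes to 11.1 kcal/mol. Beside it stands a barrier in electronic energy above the complex of the two partners at ωB97M-V/def2-TZVP//B3LYP-D3(BJ)/def2-SVP in the gas phase that comes to 11.5 kcal/mol. How far have the two forming bonds come there? The two forming bonds have made 29% of their change in bond order at the transition state, on average: by that measure (under 40% early, over 60% late) it is early; where it lies on the way, in per cent of the stretch, is another measure. What do C5-C9 and C8-O1 show at that point? At 46% of the stretch of the path in which the bonds change the electronic energy at B3LYP-D3(BJ)/def2-SVP in the gas phase is 11.1 kcal/mol above the complex of the two partners, with C5-C9 at 2.12 Å (bond order 0.37), C8-O1 at 2.35 Å (0.19).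

At 46% of that stretch the path is not yet at its end: the energy there lies 55.7 kcal/mol above the minimum at the product end of the path. The step comes with a reaction energy in electronic energy between the minima at the two ends of the path at B3LYP-D3(BJ)/def2-SVP in the gas phase that comes to -44.6 kcal/mol. On the same geometries the more reliable ωB97M-V/def2-TZVP gives this step a reaction energy of -52.5 kcal/mol.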